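`C/[C:2](c1ccc(Cl)cc1)=[S+:3]\[O-:1].N#C[C:6]#[C:4]C#N>>C[C@@:2]1(c2ccc(Cl)cc2)[S:3][O:1][C:4](C#N)=[C:6]1C#N`

`C/[C:2](c1c(F)c(F)c(F)c(F)c1F)=[S+:3]\[O-:1].N#C[C:6]#[C:4]C#N>>C[C@@:2]1(c2c(F)c(F)c(F)c(F)c2F)[S:3][O:1][C:4](C#N)=[C:6]1C#N`

Taken from left to right as drawn, each of the two reactions is a 1,3-dipolar cycloaddition of a sulfine (a thiocarbonyl oxide) to an alkyne.

The alkyne is common to the 4-chlorophenyl member and the pentafluorophenyl member: on the left-hand side of each, C4 and C6 share a triple bond, and each of these two carbons carries a cyano group. Beside the alkyne stands the sulfine, in which C2 is doubly bonded to S3, S3 bears a positive formal charge, and O1, singly bonded to S3, bears a negative one. C2 also carries a methyl group and the aryl group of the member. The right-hand side of each reaction is one neutral molecule with a five-membered ring, running from C2 through S3, O1, C4 and C6 and back to C2. Two bonds are new on this side: C2-C6 and O1-C4. No connection between two atoms is gone. C2-S3 drops to a single bond, and C6-C4 is drawn as a double bond in place of the triple bond. The one group that is changed is the aryl group on C2. In the 4-chlorophenyl member it is a benzene ring with a chlorine atom on the carbon opposite the point of attachment; in the pentafluorophenyl member, a benzene ring with fluorine on all five free positions. On both sides of both reactions this group sits directly on C2, an atom whose bonds change.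

The four reaction energies are electronic energies, computed for the gas phase; at neither level is a structure relaxed again: reactants and products stand as optimised at B3LYP-D3(BJ)/def2-SVP; both reaction energies are defined alike: the difference between the separate, relaxed molecules of the two sides, with the left-hand side subtracted; which member has the lower, that is the more negative, reaction energy is said only for differences above 1.0 kcal/mol.

At B3LYP-D3(BJ)/def2-SVP the reaction energy of the 4-chlorophenyl member is -53.7 kcal/mol and that of the pentafluorophenyl member -53.0 kcal/mol, 0.7 kcal/mol from each other: no lower member is named.

For the reaction energy at ωB97M-V/def2-TZVP the calculation returns -49.9 kcal/mol for the 4-chlorophenyl member and -48.0 kcal/mol for the pentafluorophenyl member; the difference comes to 1.9 kcal/mol, and the lower value belongs to the 4-chlorophenyl member.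

The pentafluorophenyl member's reaction energy less the 4-chlorophenyl member's equals the energy of an exchange on paper, in which the pentafluorophenyl member's reaction runs forwards and the 4-chlorophenyl member's backwards.

The step from B3LYP-D3(BJ)/def2-SVP to ωB97M-V/def2-TZVP changes the reaction energy of the 4-chlorophenyl member by +3.8 kcal/mol and that of the pentafluorophenyl member by +5.0 kcal/mol; the difference between the two changes by 1.2 kcal/mol, from +0.7 kcal/mol to +1.9 kcal/mol.

For 566 counted pairs from 461 reactions of the class, a reaction energy shifts by 11.6 kcal/mol in the median, a difference by 0.6 kcal/mol (sizes only); eight in ten differences change by 1.8 kcal/mol at most; a lower member can be named at B3LYP-D3(BJ)/def2-SVP in 435 pairs: at ωB97M-V/def2-TZVP the same member is lower in 374, the other in none, and the call is too close in 61; this pair is one of the pairs counted for the class.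

For a pair of the class that was not counted, take the difference as it stands at B3LYP-D3(BJ)/def2-SVP and use that value at ωB97M-V/def2-TZVP: eight pairs out of ten stay within 1.8 kcal/mol; in 374 of the 435 ranked pairs the lower member stays the same; a difference changes by 0.6 kcal/mol in the median, a reaction energy on its own shifts by 11.6 kcal/mol: at least twice as much; the 1.8 kcal/mol reflects how the differences scatter, not how accurate either level is.

For this pair the rule is off by 1.2 kcal/mol, a miss within the 1.8 kcal/mol that covers eight pairs in ten; no ranking can be given at B3LYP-D3(BJ)/def2-SVP; at ωB97M-V/def2-TZVP the 4-chlorophenyl member is the lower.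

How often such an estimate holds was counted on some computed cases of the class; for further cases it may hold less often.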